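`[Pd:5]<-1(<-[C:1]2N(C)C(=C(N2C)C)C)([c:6]2ccccc2C2=NCC(=O)Nc3c2c(nn3C(C)C)C)([Br:4])<-[CH2:3]=[CH:2]1C(OC)=O`

The organic partners are an aryl group, bound to Pd5 through C6, and methyl acrylate, held on Pd5 through its alkene carbons C2 and C3. The aryl ring carries, next to C6, a lactam ring with an imine, and that ring is fused to a pyrazole bearing methyl and isopropyl groups. The methyl ester sits on C2. The step reads: `[Pd:5]<-1(<-[C:1]2N(C)C(=C(N2C)C)C)([c:6]2ccccc2C2=NCC(=O)Nc3c2c(nn3C(C)C)C)([Br:4])<-[CH2:3]=[CH:2]1C(OC)=O>>[Pd:5]<-1(<-[C:1]2N(C)C(=C(C)N2C)C)([Br:4])[C@@H:2]([CH2:3][c:6]21c(C1=NCC(Nc3n(nc(C)c13)C(C)C)=O)cccc2)C(OC)=O`. Arrows in the drawing mark atoms through which ligands lend electrons to the metal, and neighbouring carbons with arrows are held side-on as one unit. At the start Pd5 carries a tetramethyl imidazolylidene carbene and bromide. What happens here is the shift of an aryl carbon from palladium to a bound alkene. In the drawing C6-C3 forms while Pd5-C3 breaks and Pd5-C6 loosens. A neural network potential named OrbMol v2 produced energies and coordinates. At the start the alkene already lies in the plane of the other ligands, and the cost of turning it from an upright form is not counted. At the end C2 is bonded to Pd5, to C3 and to the ester carbon, and C3 joins C2 to the aryl ring. C6 stays on Pd5 at the end in a looser hold, drawn as an arrow. On Pd5, C6 lies opposite Br4 at the start and C2 opposite C1 at the end; forms with the ligands rearranged were left out.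

The forecaster saw the structures, the type of step, the method and a remark on the start, but no number. The forecaster read a neutral metal and placed the alkene opposite the strong carbene, whose pull loosened the alkene's hold and readied it to move. It took the aryl group to stand next to the alkene, as the shift requires, with the bulky ring at its ortho position already holding the aryl plane roughly perpendicular to the coordination plane, so that little rotation remained. The ester, it reasoned, polarised the alkene and made C3 electrophilic, so the aryl group would go there while C2 stayed on the metal as an enolate-like alkyl, and that pointed to a low barrier. Against this it set the weaker electrophilicity of a neutral bromide complex and some strain from the ortho group. For the saddle point it pictured a ring-like arrangement of the metal, C6, C3 and C2, with the new bond still well short of complete and Pd5-C6 stretched only a little, as C6 bridged the metal and C3. Toward the end it weighed a strong carbon-carbon sigma bond replacing the alkene pi bond, with the vacant site on the metal partly filled by the arene through C6 or by the ester, and it judged the step clearly downhill.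

How far does the new carbon-carbon bond reach at the saddle point? C6-C3 passes from 2.76 Å at the start to 1.93 Å in the transition state and to 1.53 Å at the end. The forecast of 2.02 Å for C6-C3 at the saddle turned out 0.09 Å too long. At the start Pd5-C6 is 2.03 Å, at the transition state 2.12 Å. The guess for Pd5-C6 in the transition state, 2.11 Å, came out 0.01 Å too short. At the saddle point Pd5-C3 measures 2.31 Å; it is 2.37 Å at the start and 2.71 Å at the end. At the transition state C2-C3 comes to 1.43 Å; it is 1.35 Å at the start and 1.52 Å at the end. The remaining ligands complete the geometry. Pd5-C2 goes from 2.11 Å at the saddle point to 2.07 Å at the end. Pd5-C1 is 1.99 Å at the start, 2.05 Å in the transition structure and 2.09 Å at the end. Pd5-Br4 is 2.56 Å at the start, 2.49 Å in the transition structure and 2.46 Å at the end.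

OrbMol v2 aims to copy ωB97M-V/def2-TZVPD; a small network trained at this level on like steps corrected its electronic energies. The electronic energies hold no zero-point energy. The scale is gas-phase electronic energy, from the starting minimum. Between the two minima stands a 14.1 kcal/mol barrier. The barrier rests on one starting conformer. For the barrier the guess came to 15.0 kcal/mol, 0.9 kcal/mol too high. The second minimum sits 2.5 kcal/mol below the first. The guess for the end minus the start, -13.0 kcal/mol, lay 10.5 kcal/mol too low.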